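The forecaster saw the drawn structures, the bonds that change and what was asked, and it saw no number of the calculation. It could not see how high the saddle point lies or how long the changing bonds are there. The step as drawn is `c1(nc2cc[c:4]([cH:7][c:6]2s1)[O:1][C:3](C)([CH:10]=[CH2:9])C)C1=N[C@@H](C(=O)O)C(S1)(C)C>>S1C(c2s[c:6]3[C@H:7]([C:4](C=Cc3n2)=[O:1])[CH2:9][CH:10]=[C:3](C)C)=N[C@@H](C(=O)O)C1(C)C`.

As drawn, the step is the Claisen rearrangement of an allyl aryl ether.

In the reactant, O1 joins ring carbon C4 to C3, and C3 bears two methyl groups and a vinyl group made of C10 and C9. C7 stands between C4 and C6 on the ring, and C6 carries the ring sulfur. C3-O1 breaks and C9-C7 forms. In the product, O1 is a carbonyl oxygen on C4, C7 bears a hydrogen and the methylene carbon C9, and C10 is joined to C3 by a double bond. No bond to the thiazoline ring or its acid group changes as drawn.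

The forecaster reasoned that the step would pay for turning the benzene ring into a dienone. It expected two features to ease that cost. The forecaster reasoned that the methyl groups on C3 would stabilise the partial positive charge and radical character there, and that they would weaken the carbon-oxygen bond. The forecaster argued that C7 would benefit from enhanced double bond character in its bond to C4. It also thought that the sulfur on C6 and the retained fused ring would help to stabilise the dienone. The forecaster judged the thiazoline and the acid group too remote to have much effect. The forecaster concluded with one figure for the barrier. The forecaster reasoned that the tertiary C3 would let the carbon-oxygen bond stretch far. It expected the forming bond to C7 to stay long because the allyl-like fragment would be only weakly bound to the ring at that point.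

OrbMol v2 (a neural network potential) provided both geometries and energies.

Counting starts at the reactant-side minimum, with gas-phase electronic energy.

This step carries a reaction energy that comes to 2.9 kcal/mol from one end of the path to the other. The saddle point presents a 30.8 kcal/mol barrier. The blind guess of 30.0 kcal/mol for the barrier ended up 0.8 kcal/mol too low. The path began from a single starting conformer.

GFN2-xTB yielded the Wiberg bond orders. Around the ring, the transition state has C4-C7 with a bond order of 1.20 at the saddle point and C6-C7 with a bond order of 1.25. Beyond the ring, the same structure has O1-C4 with a bond order of 1.46, C10-C3 with a bond order of 1.40 and C9-C10 with a bond order of 1.50.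

The bond that breaks comes next, and the transition state shows C3-O1 with a bond order of 0.26. In length, the computation finds a C3-O1 length of 1.46 Å at the path's start and C3-O1 at 2.13 Å at the transition state. The guess of 2.35 Å for C3-O1 proved 0.22 Å too long.

At the bond that forms, the transition state shows C9-C7 with a bond order of 0.32. The product has C9-C7 measuring 1.56 Å at the product end, and the saddle point has C9-C7 of length 2.20 Å in the transition state. The forecast of 2.45 Å for C9-C7 came out 0.25 Å too long. The potential approximates ωB97M-V with def2-TZVPD. The energy of the saddle point was lowered by three tenths of a kcal/mol, to match DFT on similar steps.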